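Read as drawn, the reaction `CC(C)[C:9]([C:8](C)=[O:10])=[C:3]=[O:4].[CH:2]#[CH:7]>>CC(C)[c:9]1[c:8](C)[o:10][cH:2][cH:7][c:3]1=[O:4]` carries an isopropyl group on C9 and a methyl group on C8, while C2 and C7 each bear one hydrogen. The step drawn here, read from left to right, is a [4+2] cycloaddition of an alpha-oxoketene with an alkyne to a 4H-pyran-4-one.

The ketene `C[C:8](=[O:10])[C:9](=[C:3]=[O:4])C(C)C` has C9 as its branching carbon: it bears the isopropyl group, is joined by a single bond to the carbonyl carbon C8, and is joined by a double bond to C3. C8 bears the methyl group and a double bond to O10. C3 bears a double bond to O4 and has no further substituent. Read along the atoms O10, C8, C9 and C3, the drawn chain runs double bond, single bond, double bond, and O10 and C3 are its two ends. The partner `[CH:2]#[CH:7]` is acetylene: C2 and C7 are joined by a triple bond, and each carries one hydrogen and no other group.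

Two bonds form. O10-C2 joins the oxygen at one end of the chain to one alkyne carbon, and C3-C7 joins the ketene carbon at the other end to the second alkyne carbon. Within the chain, C8-C9 rises to a double bond, while O10-C8 and C9-C3 each drop to a single bond. C2-C7 drops from a triple bond to a double bond. C3-O4 is drawn as a double bond on both sides of the arrow.

The new ring of the product `C[c:8]1[o:10][cH:2][cH:7][c:3](=[O:4])[c:9]1C(C)C` has six members, one oxygen and five carbons: O10 is its oxygen, C3 bears O4 as a ring carbonyl, C8 bears the methyl group, C9 bears the isopropyl group, and C2 and C7 bear one hydrogen each.

B3LYP-D3(BJ)/def2-SVP for energies, geometries and harmonic frequencies alike, ideal gases at 298.15 K and 1 atm each; in this class two molecules meet at the saddle point, and barriers count from the separated molecules. The Gibbs free energy of activation is the electronic barrier plus the changes in zero-point energy and thermal enthalpy, plus the entropy term, which is minus the temperature times the change in entropy. A correction of +11.8 kcal/mol leads from 18.7 kcal/mol in electronic energy to 30.5 kcal/mol in free energy. By itself the entropy term is +11.6 kcal/mol: two molecules that moved freely are one unit at the saddle point, and that motion is now vibration. 239 reactions counted for the class: a median correction of +12.7 kcal/mol, four in five between +11.4 kcal/mol and +13.9 kcal/mol; here it lies inside that range. A margin of 1.3 kcal/mol around the electronic barrier plus 12.7 kcal/mol took in at least four in five of these reactions: keep it for a further reaction. Here: 18.7 kcal/mol plus 12.7 kcal/mol makes 31.4 kcal/mol, against 30.5 kcal/mol computed: 0.9 kcal/mol apart, inside the margin.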